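You are looking for a ring of five reacting atoms at the saddle point of this reaction: `[N-:3]=[N+:8]=[O:4].c1cncc([C:7]#[CH:1])c1>>c1cncc(-[c:7]2[o:4][n:8][n:3][cH:1]2)c1`. The step drawn here, read from left to right, is a 1,3-dipolar cycloaddition of nitrous oxide to an alkyne. What do you have on the left? Nitrous oxide is a chain of three atoms, N3, N8 and O4, with N8 in the middle. As drawn, N8 carries a formal positive charge, N3 carries a formal negative charge, and N8 is double-bonded to each end of the chain. Its partner is a pyridine ring that bears an alkyne. Now look at the triple bond C7-C1. C7 is joined to a ring carbon of the pyridine, and one further carbon stands between that ring carbon and the ring nitrogen. C1 is the end of the alkyne and bears a hydrogen. Which bonds are new? Two bonds form: O4-C7 at the carbon that bears the pyridine ring, and N3-C1 at the carbon that bears the hydrogen. And what do you find on the right? The product `c1cncc(-[c:7]2[cH:1][n:3][n:8][o:4]2)c1` has a new ring, made of the three atoms of the chain and the two alkyne carbons, and the pyridine ring hangs from it at C7. B3LYP-D3(BJ)/def2-SVP for energies, geometries and harmonic frequencies alike, ideal gases at 298.15 K and 1 atm each; in this class two molecules meet at the saddle point, and barriers count from the separated molecules. From electronic to Gibbs free energy a barrier adds three changes: zero-point energy, thermal enthalpy, and entropy times minus the temperature. For this step the calculation gives 23.1 kcal/mol in electronic energy and 33.8 kcal/mol in free energy: its correction is +10.7 kcal/mol. At the saddle point the two partners travel and tumble as one body; the free motion that is lost shows in the entropy term, +10.8 kcal/mol by itself. Over 119 counted steps of the class: a median correction of +11.0 kcal/mol, +10.5 kcal/mol to +12.3 kcal/mol for four in five; this step's correction lies inside that range. An estimate for a further step of the class: its electronic barrier and 11.0 kcal/mol on top, give or take 1.3 kcal/mol; at least four counted steps in five bear that out. For this step the sum is 34.1 kcal/mol, the computed barrier 33.8 kcal/mol: a gap of 0.3 kcal/mol, inside the margin.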